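A: Start with `c1cncc([C:3](=[CH2:10])/[CH:8]=[CH:1]\[CH:4]=[CH:9]/[CH3:6])c1` as drawn. The methyl carbon C6 carries H6 and is bonded to C9. At the far end of the chain, C3 carries the pyridine ring and the methylene carbon C10. Between C9 and C3 stand C4, C1 and C8, and the chain alternates double and single bonds all the way from C9 to C10.

B: Where can H6 go from C6?

A: There are two destinations. One path is the one-seven hydrogen shift to EZ-alkenes, drawn as `c1cncc([C:3](=[CH2:10])/[CH:8]=[CH:1]\[CH:4]=[CH:9]/[CH3:6])c1>>c1cncc(/[C:3]([CH3:10])=[CH:8]/[CH:1]=[CH:4]\[CH:9]=[CH2:6])c1`. The rival is the one-five hydrogen shift to Z-alkene, drawn as `C=C(c1cccnc1)/[CH:8]=[CH:1]\[CH:4]=[CH:9]/[CH3:6]>>C=C(c1cccnc1)[CH2:8]/[CH:1]=[CH:4]\[CH:9]=[CH2:6]`. Both paths break H6-C6. The one-seven path forms H6-C10, and the one-five path forms H6-C8.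

B: What must the rest of the chain do on each?

A: On the one-seven path, C6-C9 rises to a double bond, C9-C4 drops to a single bond, and C4-C1 rises to a double bond. Then C1-C8 drops to a single bond, C8-C3 rises to a double bond, and C3-C10 drops to a single bond. C10 ends up as a methyl group on C3. On the one-five path, C6-C9 and C4-C1 rise to double bonds, while C9-C4 and C1-C8 drop to single bonds. C8 becomes a saturated carbon with two hydrogens, and the methylene on C3 stays as drawn.

B: What would one expect from the structures alone?

A: The one-seven shift should run antarafacially through a coiled helical chain. The forecaster reasoned that the Z geometry would let C10 come close to C6. It reasoned that the bonds to H6 could be long in that coil, and that the array would be less compressed. The forecaster argued that the one-five path would force C6 and C8 close together in a tight cyclic array. Next, the forecaster thought that the pyridine ring would stabilise the one-seven transition structure through conjugation with the developing C3-C8 double bond. The forecaster thought that the methylene on C3 would stay part of a terminal alkene on the one-five path, with no new conjugation for the ring. It judged that both effects would point the same way. The forecaster judged that the one-seven path would have the lower barrier. It guessed a size for that gap as well. Unless the sentence names something else, read every energy as electronic energy at ωB97M-V/def2-TZVP on geometries from B3LYP-D3(BJ)/def2-SVP in the gas phase and every barrier as measured from the reactant at its lowest located minimum. The blind forecast that the one-seven hydrogen shift to EZ-alkenes path would have the lower barrier holds: the barrier in electronic energy above the reactant at its lowest located minimum at ωB97M-V/def2-TZVP//B3LYP-D3(BJ)/def2-SVP in the gas phase on the one-seven hydrogen shift to EZ-alkenes path, 26.4 kcal/mol, is lower than that on the one-five hydrogen shift to Z-alkene path, 40.1 kcal/mol. On the size of the gap, the blind forecast of 7.0 kcal/mol for the gap by which the one-seven hydrogen shift to EZ-alkenes path would lie below the other, both barriers taken in electronic energy above the reactant at its lowest located minimum at ωB97M-V/def2-TZVP//B3LYP-D3(BJ)/def2-SVP in the gas phase, came out 6.7 kcal/mol too small.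

B: Where does that leave the two paths?

A: The one-seven hydrogen shift to EZ-alkenes path is favoured over the one-five hydrogen shift to Z-alkene path, of the paths computed: the barrier in electronic energy above the reactant at its lowest located minimum at ωB97M-V/def2-TZVP//B3LYP-D3(BJ)/def2-SVP in the gas phase of the one-seven hydrogen shift to EZ-alkenes path lies 13.7 kcal/mol below that of the one-five hydrogen shift to Z-alkene path.

B: What do the two transition states look like?

A: Take the bond to H6 on the receiving carbon. By bond order is meant the Wiberg bond order in the IAO basis, by charge the IAO charge, at B3LYP-D3(BJ)/def2-SVP. H6-C10 has made 48% of its change in bond order at the transition state of the one-seven hydrogen shift to EZ-alkenes path, and H6-C8 has made 47% of its change in bond order at the transition state of the one-five hydrogen shift to Z-alkene path.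

B: And the bond being given up?

A: At the transition state of the one-seven hydrogen shift to EZ-alkenes path, H6-C6 and H6-C10 are about equally far along. Likewise, H6-C6 and H6-C8 are about equally far along at the transition state of the one-five hydrogen shift to Z-alkene path. Along the path as a whole, the transition state is central in both paths. On the side of the donor carbon, the two paths are about the same in the share of its change in bond order that H6-C6 has made, the charge on H6 and the charge on C6, all at the transition state.

B: What about the carbon that receives H6?

A: There the calculation has a charge of -0.33 e on C10 at the transition state of the one-seven hydrogen shift to EZ-alkenes path, and beside it stands a charge of -0.22 e on C8 at the transition state of the one-five hydrogen shift to Z-alkene path.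

B: How do the products `C=C/C=C\C=C(/C)c1cccnc1` and `C=C/C=C\CC(=C)c1cccnc1` compare with the reactant?

A: The reaction energy in electronic energy between the reactant and the product, each at its lowest located minimum at ωB97M-V/def2-TZVP//B3LYP-D3(BJ)/def2-SVP in the gas phase on the one-five hydrogen shift to Z-alkene path, 2.7 kcal/mol, is higher than that on the one-seven hydrogen shift to EZ-alkenes path, -2.2 kcal/mol.

B: And at the level used for the geometries?

A: The barrier in electronic energy above the reactant at its lowest located minimum at B3LYP-D3(BJ)/def2-SVP in the gas phase on the one-five hydrogen shift to Z-alkene path, 38.0 kcal/mol, is higher than that on the one-seven hydrogen shift to EZ-alkenes path, 19.9 kcal/mol.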